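Here is the step on the board, so read it with me: `CC(C)(C)[N+:1](=[CH2:3])[O-:8].FC(F)(F)[CH:7]=[CH2:5]>>CC(C)(C)[N:1]1[CH2:3][CH2:5][C@H:7](C(F)(F)F)[O:8]1`. On the left of the arrow, N1 carries a tert-butyl group and a formal positive charge. It is double-bonded to C3, a methylene end, and single-bonded to O8, which carries a formal negative charge. So you have three atoms in a row, C3, N1 and O8, with the tert-butyl group on the middle one. In the other molecule, C7 carries the trifluoromethyl group and one hydrogen, and it is double-bonded to C5, a methylene end with two hydrogens.

As drawn, from left to right, this step is a 1,3-dipolar cycloaddition of a nitrone to an alkene.

Now count what must change. Two bonds form, C3-C5 and O8-C7. C3-N1 drops to a single bond. C5-C7 drops to a single bond. The product as drawn holds a five-membered ring and carries no formal charges. Walk round that ring and you meet N1, C3, C5, C7 and O8. The tert-butyl group stays on N1, and the trifluoromethyl group stays on C7.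

You need two conventions before you see any numbers. Unless something else is named, barriers are counted from the complex of the two partners and given in electronic energy, in the gas phase, at B3LYP-D3(BJ)/def2-SVP. Along with that, by bond order is meant the Wiberg bond order in the IAO basis, by charge the IAO charge.

Now follow the path from the reactant end, and keep your eye on the atom pairs C3 with C5 and O8 with C7. The point at 3% of the stretch of the path in which the bonds change has an electronic energy at B3LYP-D3(BJ)/def2-SVP in the gas phase of 2.7 kcal/mol above the complex of the two partners, with 2.73 Å for C3-C5 (bond order 0.07), 2.51 Å for O8-C7 (0.07).

Where does the transition state lie? The transition state is reached at 49% of the stretch of the path in which the bonds change.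

How high is the barrier? The calculation gives a barrier that comes to 11.1 kcal/mol in electronic energy above the complex of the two partners at B3LYP-D3(BJ)/def2-SVP in the gas phase. Beside it stands a barrier that comes to 15.0 kcal/mol in electronic energy above the complex of the two partners at ωB97M-V/def2-TZVP//B3LYP-D3(BJ)/def2-SVP in the gas phase.

How far have the bond changes come at the transition state? Judged by how far the bond changes have come at the transition state, 39% on average (under 40% early, over 60% late), the transition state is early; the per cent of the stretch says where it lies on the way, which is another measure. Along the path the bonds change in one stage.

Now look at C3, C5, O8 and C7 at the transition state. The point at 49% of the stretch of the path in which the bonds change has an electronic energy at B3LYP-D3(BJ)/def2-SVP in the gas phase of 11.1 kcal/mol above the complex of the two partners, with 2.09 Å for C3-C5 (bond order 0.46), 2.13 Å for O8-C7 (0.34). The path goes on beyond the point at 49% of that stretch: the energy there is still 36.4 kcal/mol above the minimum at the product end of the path. The calculation finds a reaction energy that comes to -25.3 kcal/mol in electronic energy between the minima at the two ends of the path at B3LYP-D3(BJ)/def2-SVP in the gas phase. This step's numbers are for its endo transition state, which lies above the exo one.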